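`CCC(=O)[N-:6][N+:2](C)=[CH2:4].CCO[C:7]#[CH:1]`

Study notes, one step, structures first. The left molecule has a chain of C4, N2 and N6. C4 is a methylene end, double-bonded to N2. N2 carries a methyl group and the formal positive charge. N6 sits next to it, with the formal negative charge and a propanoyl group, whose carbonyl carbon is bonded straight to N6. The other molecule is a terminal alkyne: C1 carries a hydrogen, and C7 carries the ethoxy group through its oxygen.

The reaction as drawn: `CCC(=O)[N-:6][N+:2](C)=[CH2:4].CCO[C:7]#[CH:1]>>CCO[C:7]1=[CH:1][CH2:4][N:2](C)[N:6]1C(=O)CC`. The step drawn here, read from left to right, is a 1,3-dipolar cycloaddition of an azomethine imine to an alkyne.

Reading the two sides against each other, two bonds form, C4-C1 and N6-C7. C4-N2 drops to a single bond. C1-C7 is drawn triple on the left and double on the right. The ring on the right is five-membered. Going round it from N6: C7 with the ethoxy group, C1, C4, N2 with the methyl group, and back to N6, which keeps the propanoyl group. What is open is how the path runs between the two sides.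

Conventions next. Energies are given in electronic energy at B3LYP-D3(BJ)/def2-SVP in the gas phase and a barrier is counted from the complex of the two partners, unless something else is named. By bond order is meant the Wiberg bond order in the IAO basis.

On the computed path, the distances to watch are C4-C1 and N6-C7, and the point at 2% of the stretch of the path in which the bonds change has an electronic energy at B3LYP-D3(BJ)/def2-SVP in the gas phase of 5.2 kcal/mol above the complex of the two partners, with 2.56 Å for C4-C1 (bond order 0.09), 2.86 Å for N6-C7 (0.04).

Where does the transition state lie? The transition state is reached at 25% of the stretch of the path in which the bonds change. How far have the bond changes come there? Judged by how far the bond changes have come at the transition state, 24% on average (under 40% early, over 60% late), the transition state is early; the per cent of the stretch says where it lies on the way, which is another measure. How high is the transition state? The calculation gives a barrier that comes to 9.8 kcal/mol above the complex of the two partners, in electronic energy at B3LYP-D3(BJ)/def2-SVP in the gas phase. Beside it stands a barrier that comes to 13.1 kcal/mol above the complex of the two partners, in electronic energy at ωB97M-V/def2-TZVP//B3LYP-D3(BJ)/def2-SVP in the gas phase.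

Do C4-C1 and N6-C7 change together or one after the other? Along the path C4-C1 changes before N6-C7. Which of the two new bonds has come further at the transition state? At the transition state, N6-C7 is less advanced than C4-C1. And how far along the stretch does each new bond make its change? C4-C1 has made half of its change by 32% of the stretch of the path in which the bonds change, and N6-C7 has made half of its change by 64% of that stretch. Along the path the bonds change in one stage.

Look again at N6 and C7, with C4 and C1 beside them: the point at 77% of the stretch of the path in which the bonds change has an electronic energy at B3LYP-D3(BJ)/def2-SVP in the gas phase of 28.6 kcal/mol below the complex of the two partners, with 1.54 Å for C4-C1 (bond order 0.98), 1.88 Å for N6-C7 (0.67).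

From the point at 77% of that stretch the energy has 29.8 kcal/mol yet to fall to the minimum at the product end of the path. For the step, the calculation has a reaction energy that comes to -58.4 kcal/mol between the minima at the two ends of the path, in electronic energy at B3LYP-D3(BJ)/def2-SVP in the gas phase.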